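How high is the barrier when these two molecules join, and how long are the new bonds at the saddle point?

Let us read the drawn structures together: `C1N(CCCC1)C(/[CH:9]=[CH:7]/c1c(cccc1)OC)=O.[cH:4]1[cH:1]o[cH:6][cH:3]1>>C1CCCN(C1)C(=O)[C@H:9]1[C@H:7](c2ccccc2OC)[C@H:6]2O[C@@H:1]1[CH:4]=[CH:3]2`. On the left, C7 and C9 share the double bond of the substrate. C7 bears a methoxyphenyl ring, and C9 bears the carbonyl of the piperidine amide. In the furan, C6 and C1 are the two carbons bonded to the ring oxygen, with C3 and C4 between them. On the right, C7-C6 and C9-C1 are new bonds, the oxygen bridges C6 and C1, and C3-C4 rises to a double bond. C7-C9 drops to a single bond.

Read left to right, the step is a Diels-Alder reaction.

Before any numbers, consider what a blind forecast made of this. The forecaster was shown the drawings, the bonds that change, the method and the questions, but no number. The forecaster reasoned that the furan would be a poor diene because it would have to give up the stabilisation of its ring. The forecaster judged the amide a weak acceptor because nitrogen donation would compete with the carbonyl. The forecaster argued that the methoxyphenyl group would reduce the electrophilicity of the alkene, and that its conjugation with the double bond would be lost. The forecaster assumed that attraction between the partners would offset part of these costs.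

For the two new bonds, the forecaster reasoned that the amide would polarise the alkene and make C7 the electrophilic end. That should favour earlier bonding at C7-C6. The forecaster thought that the aryl group would offset much of this polarisation by donating electron density into C7. It expected only mild asynchronicity, with C7-C6 somewhat shorter than C9-C1.

Now we can turn to the calculation. A neural network potential named OrbMol v2 yielded energies and structures. The potential was fitted to ωB97M-V with def2-TZVPD. A small network trained on like steps at the potential's target DFT level corrected geometries and energies alike. Counting starts at the isolated molecules, with gas-phase electronic energy.

So, how high is it? The step has a 20.2 kcal/mol barrier. The blind guess of 23.0 kcal/mol for the barrier proved 2.8 kcal/mol too high. The step also carries an energy change of -10.7 kcal/mol between the separate, relaxed molecules of the two sides. The barrier belongs to a single starting conformer.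

Next, let us look at the bonds themselves. GFN2-xTB gave charges and Wiberg bond orders. The two new bonds show a C7-C6 bond order of 0.37 at the saddle and a C9-C1 bond order of 0.36. On the substrate's side comes a C7-C9 bond order of 1.40. Around the furan ring stand a C6-C3 bond order of 1.29, a C3-C4 bond order of 1.56 and a C4-C1 bond order of 1.30.

Two lengths give us the scale for your second question: C7-C6 at 1.56 Å at the path's product end and C9-C1 at 1.57 Å in the path's last minimum. Against those stands C7-C6 at 2.08 Å at the transition state. The forecast of 2.15 Å for C7-C6 was 0.07 Å too long. The other new bond shows C9-C1 of length 2.12 Å at the saddle point. The guess of 2.28 Å for C9-C1 lay 0.16 Å too long. The carbonyl group on the alkene lies away from the diene (exo), and the other approach is not told here.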